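`CC(=O)/[CH:4]=[N+:5](\C)[CH2-:1].FC(F)(F)[CH:2]=[CH2:3]`

Which bonds have to be made and which broken among C1, C2, C3, C4 and N5 in `CC(=O)/[CH:4]=[N+:5](\C)[CH2-:1].FC(F)(F)[CH:2]=[CH2:3]>>CC(=O)[C@@H:4]1[N:5](C)[CH2:1][C@@H:2](C(F)(F)F)[CH2:3]1`?

As drawn, from left to right, this step is a 1,3-dipolar cycloaddition of an azomethine ylide to an alkene.

C4-C3 and C1-C2 have to be made, and these two new bonds appear on the product side; no link between two atoms of the left side is drawn as cut outright. The ylide `[CH2-:1]/[N+:5](C)=[CH:4]/C(C)=O` is an open chain. Its N5 carries the formal positive charge and also bears a methyl group, while C1, a methylene end attached to N5, carries the formal negative charge. A double bond joins N5 to C4, and C4 bears one hydrogen and an acetyl group. The alkene `[CH2:3]=[CH:2]C(F)(F)F` has C2, with one hydrogen and the trifluoromethyl group, and C3, a methylene end. C3-C2 drops to a single bond. The product `CC(=O)[C@H:4]1[CH2:3][C@H:2](C(F)(F)F)[CH2:1][N:5]1C` is a pyrrolidine, a five-membered ring that runs from N5 through C1, C2, C3 and C4 back to N5. It carries no formal charges, and the double bond at N5 is gone. C2 and C4 stand on either side of C3, and each is drawn with a defined configuration.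

Electronic energies in the gas phase are used throughout; the two levels differ in how the energy is computed, not in the structures: the geometries are those of B3LYP-D3(BJ)/def2-SVP; a reaction energy is the difference between the separate, relaxed molecules of the two sides. From M06-2X/def2-TZVP to ωB97M-V/def2-TZVP this step's reaction energy goes from -57.2 kcal/mol to -61.4 kcal/mol: a shift of -4.2 kcal/mol. Among the 449 steps counted for this class, the same change of level shifts the reaction energy by -4.5 kcal/mol in the median, by -5.3 kcal/mol to -3.6 kcal/mol in eight of ten; among those counted, this step lies inside that span. For a further step in this class, take 4.5 kcal/mol off its reaction energy at M06-2X/def2-TZVP to estimate the one at ωB97M-V/def2-TZVP, give or take 0.9 kcal/mol, that span's farthest reach from its median; the margin is on the shift between the two levels alone, not on how accurate either level is. On this step: -57.2 kcal/mol less 4.5 kcal/mol gives -61.7 kcal/mol; the calculation at ωB97M-V/def2-TZVP has -61.4 kcal/mol; the difference, 0.3 kcal/mol, is inside the margin.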